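How far along its path does the saddle point of this step lie, and where does that stand among steps of the same class?

Start with the ring of atoms in which the bonds change, and read it from the reaction as drawn: `C[C:4](C)=[N+:8]=[N-:6].C/[CH:5]=[CH:9]/C>>C[C:4]1(C)[N:8]=[N:6][C@H:9](C)[C@H:5]1C`. The step drawn here, read from left to right, is a 1,3-dipolar cycloaddition of a diazo compound to an alkene. The reacting atoms are C4, N8 and N6 of the one molecule and C5 and C9 of the other, and at the saddle point they form a ring of five atoms.

Take the diazo compound, `C[C:4](C)=[N+:8]=[N-:6]`, on its own. Its three reacting atoms run in a chain from C4 through N8 to N6. C4 bears two methyl groups and no hydrogen, and a double bond joins it to N8. N8 carries the formal positive charge, and N6, the terminal atom, carries the formal negative charge.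

The alkene, `C/[CH:5]=[CH:9]/C`, has four carbons. Its double bond joins C5 and C9. Each of these two carbons bears one methyl group and one hydrogen, and the two methyl groups stand trans across the double bond as drawn.

Now the changes, read straight from the two sides of the arrow. Two bonds form. C4-C5 is a new bond from the diazo carbon to one alkene carbon. N6-C9 is a new bond from the terminal nitrogen to the other alkene carbon. C4-N8 drops to a single bond, and C5-C9 drops to a single bond. The two nitrogens stay joined, with a double bond drawn between them on both sides of the arrow, and the formal charges are gone on the right.

The product, `C[C@@H:5]1[C@@H:9](C)[N:6]=[N:8][C:4]1(C)C`, is cyclic. C4 keeps both its methyl groups and is bonded to N8 and C5. C5 is bonded to C9, C9 to N6, and N6 to N8. C5 and C9 each keep their methyl group and their hydrogen, and both are stereocentres as drawn. The groups on the reacting atoms are therefore four methyl groups: two on C4, one on C5 and one on C9. N8 and N6 bear no group at all.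

How far, then, have C4-C5 and N6-C9 come at the saddle point, on the path followed from it down to both ends?

Energies are electronic, at B3LYP-D3(BJ)/def2-SVP in the gas phase, counted from the complex of the two partners; how far a bond has come means the share made of its change in Wiberg bond order between the path's two ends. The step has a barrier of 17.0 kcal/mol and a reaction energy of -30.4 kcal/mol. The saddle point has C4-C5 at 2.30 Å (bond order 0.33) and N6-C9 at 2.25 Å (bond order 0.30). On the mean the two forming bonds have come 32% of their way at the saddle point; the 657 steps of its class computed alike show a median of 34%, eight of ten between 27% and 39%: this step lies inside that span. These steps split at their median reaction energy, -23.3 kcal/mol: the more downhill half has its saddle points at a median of 32%, the other half at 37%: in this class the bonds have come less far at the saddle points of the more downhill steps; this step is of the more downhill half. Beside two other classes computed alike, from the most downhill on, each with its median reaction energy and the median of how far the bonds have come at its saddle points: a 1,3-dipolar cycloaddition of a sulfine (a thiocarbonyl oxide) to an alkyne, 405 steps: -57.5 kcal/mol, 30%; this step's class, 657 steps: -23.3 kcal/mol, 34%; a [1,5]-sigmatropic hydrogen shift, 508 steps: -3.4 kcal/mol, 49%. For steps of this kind the more reliable ωB97M-V/def2-TZVP puts the reaction energy about 8 kcal/mol lower than B3LYP-D3(BJ)/def2-SVP does, which would make it about -38 kcal/mol for this step. At ωB97M-V/def2-TZVP the median reaction energy for this step's class would be about -31 kcal/mol in place of -23.3 kcal/mol. At ωB97M-V/def2-TZVP the median reaction energy for the 1,3-dipolar cycloaddition of a sulfine to an alkyne would be about -50 kcal/mol in place of -57.5 kcal/mol.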